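I begin with what is drawn. In `O=[C:1]=[CH:9]Cl`, C9 carries a chlorine and a hydrogen. C9 is double-bonded to C1, and C1 is a carbonyl carbon. In `CC[C:6](C)=[C:7]=O`, C6 carries a methyl and an ethyl group. C6 is double-bonded to C7, the carbonyl carbon of that molecule. So each reacting pair has one substituted carbon and one carbonyl carbon.

Now the bonds. Two bonds form: C9-C7 and C1-C6. C9-C1 drops to a single bond, and so does C6-C7. The product has a four-membered ring with two ketone groups. C6 ends up bonded to four carbons. As drawn, from left to right, this step is a [2+2] cycloaddition of two ketenes to a cyclobutane-1,3-dione.

How high should the climb be? The forecaster reasoned that the chlorine on C9 would make C1 a good electrophile. It reasoned that the ethyl and methyl groups would make C6 electron rich. It expected both effects to favour C6 attacking C1. The forecaster judged that this polarization would lower the barrier. It expected the new quaternary centre at C6 to raise the barrier.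

What about the whole step? The forecaster argued that two sigma bonds would replace two cumulated pi bonds. Ketenes were thought to be high in energy, so the step should release energy clearly. It expected the four-membered ring and its substituents to temper that release.

I need a convention before I commit to any energy. What follows is electronic energy at ωB97M-V/def2-TZVP on geometries from B3LYP-D3(BJ)/def2-SVP in the gas phase wherever nothing else is named, with each barrier counted from the separated molecules.

I take the climb from the separated molecules. The calculation gives a barrier in electronic energy above the separated molecules at ωB97M-V/def2-TZVP//B3LYP-D3(BJ)/def2-SVP in the gas phase that comes to 22.3 kcal/mol. On that climb, the blind forecast of 23.0 kcal/mol for the barrier in electronic energy above the separated molecules at ωB97M-V/def2-TZVP//B3LYP-D3(BJ)/def2-SVP in the gas phase was 0.7 kcal/mol too high, which counts as a hit.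

Next I compare the two ends of the step. Between them lies a reaction energy in electronic energy between the separate, relaxed molecules of the two sides at ωB97M-V/def2-TZVP//B3LYP-D3(BJ)/def2-SVP in the gas phase that comes to -34.9 kcal/mol. The blind forecast of -31.0 kcal/mol for the reaction energy in electronic energy between the separate, relaxed molecules of the two sides at ωB97M-V/def2-TZVP//B3LYP-D3(BJ)/def2-SVP in the gas phase was 3.9 kcal/mol too high.

Now I move the zero. That gives a barrier in electronic energy above the complex of the two partners at ωB97M-V/def2-TZVP//B3LYP-D3(BJ)/def2-SVP in the gas phase that comes to 25.9 kcal/mol. I want the gap between the two zeros as well. Counted from the complex of the two partners the barrier in electronic energy at B3LYP-D3(BJ)/def2-SVP in the gas phase is 5.9 kcal/mol higher than counted from the separated molecules. Keep basis-set superposition in mind: with a double-zeta basis, partners that sit close use each other's basis functions, so the complex and the saddle point both come out a few kcal/mol too low relative to the separated molecules.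

Now I keep the geometries and change only the method. With the saddle point and the minima on both sides kept as optimised at B3LYP-D3(BJ)/def2-SVP, the barrier in electronic energy above the separated molecules in the gas phase comes to 16.8 kcal/mol at B3LYP-D3(BJ)/def2-SVP, 21.4 kcal/mol at ωB97X-D/def2-SVP, 23.3 kcal/mol at ωB97X-D/def2-TZVP and 22.3 kcal/mol at ωB97M-V/def2-TZVP. I count each step against the level of the geometry. Set against B3LYP-D3(BJ)/def2-SVP, ωB97X-D/def2-SVP//B3LYP-D3(BJ)/def2-SVP raises the barrier, counted from the separated molecules, by 4.6 kcal/mol, both in electronic energy in the gas phase. Next, set against B3LYP-D3(BJ)/def2-SVP, ωB97X-D/def2-TZVP//B3LYP-D3(BJ)/def2-SVP raises the barrier, counted from the separated molecules, by 6.5 kcal/mol, both in electronic energy in the gas phase.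

Last I change the medium. I begin with the polar solvent. Going from the gas phase to a conductor-like polarizable continuum model of acetonitrile at B3LYP-D3(BJ)/def2-SVP, in electronic energy, lowers the barrier, counted from the separated molecules, by 3.4 kcal/mol. Then, going from the gas phase to the SMD (solvation model based on density) continuum model of acetonitrile at B3LYP-D3(BJ)/def2-SVP, in electronic energy, lowers the barrier, counted from the separated molecules, by 3.6 kcal/mol. I turn to the second solvent. Going from the gas phase to a conductor-like polarizable continuum model of toluene at B3LYP-D3(BJ)/def2-SVP, in electronic energy, lowers the barrier, counted from the separated molecules, by 1.7 kcal/mol. Then, going from the gas phase to the SMD (solvation model based on density) continuum model of toluene at B3LYP-D3(BJ)/def2-SVP, in electronic energy, lowers the barrier, counted from the separated molecules, by 1.2 kcal/mol.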